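`CC(=O)[N-:6]/[N+:7](C)=[N:5]/C.CO[CH:1]=[CH2:8]`

Two new bonds have to be made here, N5-C1 and N6-C8. What gives way is a pair of double bonds: N5-N7 drops to a single bond, and C1-C8 drops to a single bond too.

The partners are easy to read as drawn. `C/[N:5]=[N+:7](\C)[N-:6]C(C)=O` is a chain of three nitrogens. N5 carries a methyl group and is double-bonded to N7. N7 carries a methyl group and a formal plus charge. N6 carries an acetyl group and a formal minus charge. The other partner, `[CH2:8]=[CH:1]OC`, is an alkene with a methoxy group on C1 and a methylene end at C8. Both ends of the nitrogen chain take hold of the alkene, so a ring closes: C1, N5, N7, N6 and C8 make up the five-membered ring of `CO[C@@H]1CN(C(C)=O)N(C)N1C`, which has no formal charges left.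

As a chemist who makes molecules, I want to know what a barrier for this step looks like, and how much that figure depends on the level behind it. The saddle point, which has the exo shape, and the minima on both sides were optimised at B3LYP-D3(BJ)/def2-SVP. Every other level here is a single point on those geometries. How high is the barrier at the geometry's own level? What do the other levels give? And how far does each stand from the first figure?

For the figures, what follows is electronic energy at B3LYP-D3(BJ)/def2-SVP in the gas phase wherever nothing else is named, with each barrier counted from the separated molecules. For this step the calculation finds a barrier in electronic energy above the separated molecules at B3LYP-D3(BJ)/def2-SVP in the gas phase that comes to 8.1 kcal/mol.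

Now the single points, one basis set after another and then one method after another. The first brings a barrier in electronic energy above the separated molecules at B3LYP-D3(BJ)/6-31G(d)//B3LYP-D3(BJ)/def2-SVP in the gas phase that comes to 8.5 kcal/mol. The next brings a barrier in electronic energy above the separated molecules at B3LYP-D3(BJ)/def2-TZVP//B3LYP-D3(BJ)/def2-SVP in the gas phase that comes to 14.1 kcal/mol. The third single point yields a barrier in electronic energy above the separated molecules at ωB97X-D/def2-TZVP//B3LYP-D3(BJ)/def2-SVP in the gas phase that comes to 16.9 kcal/mol. The last of them yields a barrier in electronic energy above the separated molecules at ωB97M-V/def2-TZVP//B3LYP-D3(BJ)/def2-SVP in the gas phase that comes to 15.8 kcal/mol.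

Now the other end of the step. How much energy does closing the ring release?

The calculation puts the step at a reaction energy in electronic energy between the separate, relaxed molecules of the two sides at B3LYP-D3(BJ)/def2-SVP in the gas phase that comes to -45.5 kcal/mol. Next come a reaction energy in electronic energy between the separate, relaxed molecules of the two sides at B3LYP-D3(BJ)/6-31G(d)//B3LYP-D3(BJ)/def2-SVP in the gas phase that comes to -44.1 kcal/mol and a reaction energy in electronic energy between the separate, relaxed molecules of the two sides at B3LYP-D3(BJ)/def2-TZVP//B3LYP-D3(BJ)/def2-SVP in the gas phase that comes to -35.9 kcal/mol. The remaining single points give a reaction energy in electronic energy between the separate, relaxed molecules of the two sides at ωB97X-D/def2-TZVP//B3LYP-D3(BJ)/def2-SVP in the gas phase that comes to -44.7 kcal/mol and a reaction energy in electronic energy between the separate, relaxed molecules of the two sides at ωB97M-V/def2-TZVP//B3LYP-D3(BJ)/def2-SVP in the gas phase that comes to -47.2 kcal/mol.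

Back to the barrier, then, and to the distance of each single point from the geometry's own level, in the same order.

In electronic energy in the gas phase, the change from B3LYP-D3(BJ)/def2-SVP to B3LYP-D3(BJ)/6-31G(d)//B3LYP-D3(BJ)/def2-SVP moves the barrier, counted from the separated molecules, by 0.4 kcal/mol, which counts as about the same. For the next single point, in electronic energy in the gas phase, the change from B3LYP-D3(BJ)/def2-SVP to B3LYP-D3(BJ)/def2-TZVP//B3LYP-D3(BJ)/def2-SVP raises the barrier, counted from the separated molecules, by 6.1 kcal/mol. For the third, in electronic energy in the gas phase, the change from B3LYP-D3(BJ)/def2-SVP to ωB97X-D/def2-TZVP//B3LYP-D3(BJ)/def2-SVP raises the barrier, counted from the separated molecules, by 8.9 kcal/mol. For the last, in electronic energy in the gas phase, the change from B3LYP-D3(BJ)/def2-SVP to ωB97M-V/def2-TZVP//B3LYP-D3(BJ)/def2-SVP raises the barrier, counted from the separated molecules, by 7.8 kcal/mol.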